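Start with the drawn structures. The nitrone `[CH2:8]=[N+:7]([O-:2])C1CC1` has a cyclopropyl group on N7, an unsubstituted methylene end at C8 and the oxygen O2. The alkyne `[CH:6]#[C:1]CCOC(C)=O` is terminal: C6 carries only its hydrogen, and C1 carries the chain. Written out with labels, the reaction is `C1CC1[N+:7](=[CH2:8])[O-:2].CC(=O)OCC[C:1]#[CH:6]>>CC(=O)OCC[C:1]1=[CH:6][CH2:8][N:7](C2CC2)[O:2]1`. Here C8-C6 forms and O2-C1 forms, closing a ring of five atoms. The second reaction uses the same nitrone with the alkyne `C#CCc1cccnc1`, and it reads `C1CC1[N+:7](=[CH2:8])[O-:2].c1cncc(C[C:1]#[CH:6])c1>>c1cncc(C[C:1]2=[CH:6][CH2:8][N:7](C3CC3)[O:2]2)c1`.

The reacting atoms carry the same labels in both, and each of them has the same neighbours up to the chain on C1. The change sits out on that chain. In the acetoxymethyl member, two methylene carbons stand between C1 and the ester oxygen. In the 3-pyridyl member, one methylene carbon stands between C1 and the ring.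

From these structures, the forecaster reasoned that the pyridyl ring should pull electron density through the single methylene next to C1 and make the alkyne a slightly better acceptor toward the nitrone. The forecaster expected the acetoxy group to reach the triple bond only weakly from its greater distance. It thought the ethyl-type tether would be mildly donating. The forecaster concluded that the pyridyl member would have the lower barrier and that the gap would be small, since both effects would have to pass through saturated carbon.

Energies are given in electronic energy at ωB97M-V/def2-TZVP//B3LYP-D3(BJ)/def2-SVP in the gas phase and a barrier is counted from the separated molecules, unless something else is named. As to the order of the two members, the blind forecast that the 3-pyridyl member would have the lower barrier holds: the barrier in electronic energy above the separated molecules at ωB97M-V/def2-TZVP//B3LYP-D3(BJ)/def2-SVP in the gas phase for the 3-pyridyl member, 10.1 kcal/mol, is lower than that for the acetoxymethyl member, 12.6 kcal/mol. In the calculation, the barrier in electronic energy above the separated molecules at ωB97M-V/def2-TZVP//B3LYP-D3(BJ)/def2-SVP in the gas phase of the 3-pyridyl member lies 2.5 kcal/mol below that of the acetoxymethyl member. For the size of that difference, the blind forecast of 0.6 kcal/mol for the gap by which the 3-pyridyl member would lie below the other, both barriers taken in electronic energy above the separated molecules at ωB97M-V/def2-TZVP//B3LYP-D3(BJ)/def2-SVP in the gas phase, came out 1.9 kcal/mol too small, which counts as a hit.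

Now the two transition states. How far have C8-C6 and O2-C1 come in each, and what charge sits on the reacting atoms? By bond order is meant the Wiberg bond order in the IAO basis, by charge the IAO charge, at B3LYP-D3(BJ)/def2-SVP. At the reacting atoms, the two members are about the same in the mean share of their change in bond order that the two forming bonds have made, the charge on C8, the charge on O2, the charge on C6, the charge on C1 and the synchronicity, all at the transition state. And where on the path does each member stand? The transition state is early in both members.

Next comes the end of the step. The products are `CC(=O)OCC[C:1]1=[CH:6][CH2:8][N:7](C2CC2)[O:2]1` and `[CH:6]1=[C:1](Cc2cccnc2)[O:2][N:7](C2CC2)[CH2:8]1`, each with its chain still on C1 and the cyclopropyl group still on N7. Going from the starting molecules to these rings, the reaction energy in electronic energy between the separate, relaxed molecules of the two sides at ωB97M-V/def2-TZVP//B3LYP-D3(BJ)/def2-SVP in the gas phase for the acetoxymethyl member, -53.2 kcal/mol, is higher than that for the 3-pyridyl member, -54.3 kcal/mol. For a second look at the two barriers, the barrier in electronic energy above the separated molecules at B3LYP-D3(BJ)/def2-SVP in the gas phase for the acetoxymethyl member, 6.5 kcal/mol, is higher than that for the 3-pyridyl member, 4.8 kcal/mol.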